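Exam question: follow the step `Clc1cccc([N:7]=[N+:6]=[N-:8])c1.CC(=O)O[CH:4]=[CH2:5]>>CC(=O)O[C@@H:4]1[N:8]=[N:6][N:7](c2cccc(Cl)c2)[CH2:5]1` along its path, from the structures to the ring that it closes, and state its barrier and its reaction energy.

Two bonds have to be made, N7-C5 and N8-C4, and the drawing shows no bond that is lost outright. N7-N6 drops to a single bond, and so does C5-C4. N8-N6 is drawn double on both sides. The step drawn here, read from left to right, is a 1,3-dipolar cycloaddition of an azide to an alkene.

The structures say which atoms meet. N7 is the azide nitrogen that carries the aryl ring, N8 is the terminal nitrogen of the azide, and N6 stands between them. C4 is the alkene carbon that bears the ester oxygen, and C5 is the methylene end of the alkene. In the drawing, N7 joins C5 and N8 joins C4. Two molecules become one, and every atom of both stays in it. The drawn product holds a ring of five atoms. Going round it, one meets C4, N8, N6, N7 and C5. N7 is then bonded to three atoms: N6, C5 and a carbon of the aryl ring. C4 holds four different neighbours: hydrogen, the ester oxygen, N8 and C5. The ester group and the chlorine on the aryl ring stay as drawn.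

Now the path. For its energies, the level is B3LYP-D3(BJ)/def2-SVP in the gas phase, the energies are given in electronic energy and a barrier is counted from the complex of the two partners, unless something else is named. For the bonds, by bond order is meant the Wiberg bond order in the IAO basis.

Where does the transition state lie? The transition state is reached at 44% of the stretch of the path in which the bonds change.

How high does it stand? The calculation gives a barrier that comes to 21.2 kcal/mol in electronic energy above the complex of the two partners at B3LYP-D3(BJ)/def2-SVP in the gas phase. Beside it stands a barrier that comes to 23.8 kcal/mol in electronic energy above the complex of the two partners at ωB97M-V/def2-TZVP//B3LYP-D3(BJ)/def2-SVP in the gas phase.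

How far have the two forming bonds come at that saddle point? At the transition state the two forming bonds stand, on average, at 36% of their change in bond order; under 40% counts as early and over 60% as late, so it is early; the per cent of the stretch measures something else, the place on the way.

Do N8-C4 and N7-C5 change together or one after the other? Along the path N8-C4 and N7-C5 change together. Along the path the bonds change in one stage.

The atoms to look at along the path are N7 with C5, and N8 with C4. In the calculation, 51% of the way along the stretch of the path in which the bonds change, the electronic energy at B3LYP-D3(BJ)/def2-SVP in the gas phase lies 20.6 kcal/mol above the complex of the two partners; N7-C5 measures 2.06 Å (bond order 0.43), N8-C4 measures 2.05 Å (0.45).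

The same two pairs, N7 with C5 and N8 with C4, come up once more. On the computed path, 97% of the way along that stretch, the energy lies at -11.6 kcal/mol; N7-C5 measures 1.58 Å (bond order 0.90), N8-C4 measures 1.58 Å (0.92).

The point at 97% of that stretch is not the path's end: its energy stands 10.0 kcal/mol above the minimum at the product end of the path. The step as a whole carries a -21.6 kcal/mol reaction energy in electronic energy between the minima at the two ends of the path at B3LYP-D3(BJ)/def2-SVP in the gas phase.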